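`C[C:1](C)=[N:4][C@H:8](O)[NH2:6]`

The drawing puts two methyl groups on C1 and a hydroxyl group, the amino nitrogen N6 and one hydrogen on C8, with N4 between the two carbons: `C[C:1](C)=[N:4][C@H:8](O)[NH2:6]>>C[C:1](C)(/[N:4]=[CH:8]/O)[NH2:6]`. The steps of one class all share one pattern of changing bonds between the same elements; in this step a carbon-nitrogen bond forms, a carbon-nitrogen bond breaks, a carbon-nitrogen single bond becomes a double bond and a carbon-nitrogen double bond becomes a single bond; the members are steps that start from one molecule, taken from a public data set and computed anew. Membership goes by the changing bonds and by which of them share an atom, not by what else the molecule bears; the largest member has 10 non-hydrogen atoms.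

What is the reactant? It is an open chain with no ring. C1 carries a double bond to N4, and N4 carries a single bond to C8. N4 bears no hydrogen. C8 carries four different groups and is a stereocentre as drawn.

Which bonds change? The amino group passes from C8 to C1, across N4. C8-N6 breaks and C1-N6 forms. C1-N4 drops to a single bond, and C8-N4 rises to a double bond.

What do the reacting atoms form at the saddle point? C1, N4, C8 and N6 form a ring of four atoms there.

What is new in the product? C1 now bears the amino group beside its two methyl groups, with a single bond to N4. C8 now bears one hydrogen and the hydroxyl group, with a double bond to N4, drawn with C1 and the hydroxyl oxygen on opposite sides. The product has no stereocentre.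

Barriers from the minimum at the reactant end of the path, in electronic energy, in the gas phase, on geometries optimised at B3LYP-D3(BJ)/def2-SVP. At M06-2X/def2-TZVP this step's barrier is 54.6 kcal/mol, at ωB97M-V/def2-TZVP 53.1 kcal/mol: a move by -1.5 kcal/mol. Eight of ten of the 116 steps of its class computed alike show a move between -2.4 kcal/mol and -0.6 kcal/mol, with a median of -1.6 kcal/mol: this step lies inside that span. The barrier at ωB97M-V/def2-TZVP of a next step computed alike is estimated by its barrier at M06-2X/def2-TZVP with the class's median added, give or take 1.0 kcal/mol: it held in eight of ten or more of these steps. With nothing added this step's barriers at M06-2X/def2-TZVP and at ωB97M-V/def2-TZVP lie 1.5 kcal/mol apart; the class's median added gives a sum of 53.0 kcal/mol, 0.1 kcal/mol away: within the allowance. The 116 steps counted include this step.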